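For the step `N#C[C@H]1[N:3]([CH3:6])[C@H:5]1[CH3:1]>>[CH4:1].N#C[C@H]1[N+:3]([CH2-:6])=[CH:5]1`, which bonds change, and how high is its barrier? The reactant is an aziridine, a three-membered ring of one nitrogen and two carbons. The ring nitrogen N3 bears a methyl group, whose carbon is C6. The ring carbon C5 bears a methyl group, whose carbon is C1, and one hydrogen. The third ring atom, bonded to both N3 and C5, bears the cyano group and one hydrogen. In this step, as in every member of its class, a carbon-hydrogen bond forms, a carbon-carbon bond breaks, a carbon-hydrogen bond breaks and a carbon-nitrogen single bond becomes a double bond; the members are steps that start from one molecule, all from two public data sets and recomputed here. The class takes in which changing bonds share an atom and leaves out all else in a structure; in size the members go up to 9 non-hydrogen atoms.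

The hydrogen that changes place is H6, one of the three on C6. C6-H6 breaks and C1-H6 forms: H6 goes from one methyl carbon to another, and these two carbons are linked through N3 and C5. C1-C5 breaks, which parts C1 from the ring. C1, with its own three hydrogens and the former H6, is the methane on the product side. In the other product, a double bond joins N3 to C5, which bears one hydrogen as its only substituent. N3 carries a positive formal charge, and C6, now a methylene end with two hydrogens, carries a negative formal charge.

In this class one molecule passes through the saddle point; level, geometries and harmonic frequencies: B3LYP-D3(BJ)/def2-SVP, gas phase; both barriers count from the minimum at the reactant end of the path. Zero-point energy is what a molecule's vibrations keep at absolute zero; a barrier takes in its change from starting point to saddle point. In electronic energy the barrier is 98.2 kcal/mol, with zero-point energy 92.1 kcal/mol: this step's correction comes to -6.1 kcal/mol. 38 of this class's steps give a median correction of -5.7 kcal/mol; their middle four fifths span -6.3 kcal/mol to -3.9 kcal/mol; the step told here lies inside that range. To estimate a further step of this class, take 5.7 kcal/mol off its electronic barrier and expect to be within 1.8 kcal/mol, as for at least four in five counted steps. Checked on this step itself: 92.5 kcal/mol from the rule, 92.1 kcal/mol from the calculation, a distance of 0.4 kcal/mol, inside the margin.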